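Let us start with the reactant, `CC(=O)N[CH2:4][CH2:2][S@@:9](C)=[O:3]`, and read off what sits on the atoms that will react. C4 is a methylene carbon. It carries H4 and the nitrogen of an amide, and that nitrogen bears an acetyl group. C2 is the methylene next door, joined to C4 on one side and to S9 on the other. S9 carries a methyl group and O3, and you see O3 drawn with a double bond to sulfur. Walk along the chain: H4, C4, C2, S9, O3. Those five atoms are the ones to watch.

Here is the whole change as drawn, with the labels on: `CC(=O)N[CH2:4][CH2:2][S@@:9](C)=[O:3]>>CC(=O)N[CH:4]=[CH2:2].C[S:9][OH:3]`

The step drawn here, read from left to right, is a sulfoxide syn elimination.

Now compare the two sides, bond by bond. What has gone? H4-C4 breaks, and C2-S9 breaks. What is new? H4-O3 forms. C4-C2 rises to a double bond, and S9-O3 drops to a single bond. That leaves two molecules on the right: `[CH2:2]=[CH:4]NC(C)=O`, where the amide nitrogen now sits on a carbon-carbon double bond, and `C[S:9][OH:3]`, where S9 keeps its methyl group and O3, and H4 has landed on O3.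

Two conventions before we walk the path. What follows is electronic energy at B3LYP-D3(BJ)/def2-SVP in the gas phase wherever nothing else is named, with each barrier counted from the minimum at the reactant end of the path. By bond order is meant the Wiberg bond order in the IAO basis.

Where does the transition state lie? The transition state lies at 45% of the stretch of the path in which the bonds change. Look at H4, C2 and S9 there. At 45% of the stretch of the path in which the bonds change the electronic energy at B3LYP-D3(BJ)/def2-SVP in the gas phase is 24.9 kcal/mol above the minimum at the reactant end of the path, with H4-O3 at 1.25 Å (bond order 0.44), H4-C4 at 1.37 Å (0.44), C2-S9 at 2.38 Å (0.44).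

How high is the climb? In the calculation it comes out as a barrier of 24.9 kcal/mol in electronic energy above the minimum at the reactant end of the path at B3LYP-D3(BJ)/def2-SVP in the gas phase. Right beside it stands a barrier of 36.2 kcal/mol in electronic energy above the minimum at the reactant end of the path at ωB97M-V/def2-TZVP//B3LYP-D3(BJ)/def2-SVP in the gas phase.

Now take H4 by itself. Do H4-C4 and H4-O3 change together, or one after the other? Along the path H4-C4 and H4-O3 change together. Which of the two has come further at the transition state? H4-C4 and H4-O3 are about equally far along at the transition state. And the three forming and breaking bonds on average, how far have they come there? The three forming and breaking bonds have made 51% of their change in bond order at the transition state, on average: by that measure (under 40% early, over 60% late) it is central; where it lies on the way, in per cent of the stretch, is another measure. Along the path the bonds change in one stage.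

Move on along the path. The bonds to read are H4-O3, H4-C4 and C2-S9 again. At 99% of the stretch of the path in which the bonds change the electronic energy at B3LYP-D3(BJ)/def2-SVP in the gas phase is 7.4 kcal/mol above the minimum at the reactant end of the path, with H4-O3 at 0.98 Å (bond order 0.81), H4-C4 at 1.96 Å (0.05), C2-S9 at 2.86 Å (0.06).

The point at 99% of that stretch is not the path's end: its energy stands 7.9 kcal/mol above the minimum at the product end of the path. The calculation gives a reaction energy of -0.5 kcal/mol in electronic energy between the minima at the two ends of the path at B3LYP-D3(BJ)/def2-SVP in the gas phase. Oxidised sulfur needs a larger basis than def2-SVP. With the geometries unchanged, a better level, ωB97M-V/def2-TZVP, gives this step a reaction energy of +8.9 kcal/mol. In electronic energy the step is therefore uphill, not downhill.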